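`O=[S@:7](C(F)F)[O:5][CH2:3][CH:4]=[CH2:6]>>O=[S:7](C(F)F)([CH2:6][CH:4]=[CH2:3])=[O:5]`

`COc1cccc([S@@:7](=O)[O:5][CH2:3][CH:4]=[CH2:6])c1>>COc1cccc([S:7](=O)([CH2:6][CH:4]=[CH2:3])=[O:5])c1`

Taken from left to right as drawn, the one reaction is a [2,3] rearrangement of an allyl sulfinate to an allyl sulfone and so is the other.

Single change between the two: the group on S7, difluoromethyl in the difluoromethyl member and 3-methoxyphenyl in the 3-methoxyphenyl member. Left-hand side of both: S7 carries that group, a doubly bonded oxygen and O5, and O5 is joined to the chain C3, C4, C6, with the double bond between C4 and C6. Right-hand side of both: S7 carries the group, two doubly bonded oxygens, one of them O5, and C6, and the chain now runs from S7 through C6 and C4 to C3, the terminal alkene carbon. New on the right-hand side: C6-S7 forms. Gone from the left-hand side: C3-O5 breaks. O5-S7 rises to a double bond, C4-C3 rises to a double bond, and C6-C4 drops to a single bond. On each side the group sits directly on S7, an atom whose bonds change. In the difluoromethyl member the atom bonded to S7 is the carbon bearing both fluorines. In the 3-methoxyphenyl member it is a ring carbon, and the methoxy group stands meta to that carbon.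

Lower means more negative or less positive, and a lower member is named only where the two differ by more than 1.0 kcal/mol; the structures of reactants and products were optimised once, at B3LYP-D3(BJ)/def2-SVP, and both levels use them; gas phase and electronic energy are common to the four reaction energies; one definition serves both members: right-hand side less left-hand side, taken between the reactant and the product, each at its lowest located minimum.

For the reaction energy at B3LYP-D3(BJ)/def2-SVP the calculation returns 5.2 kcal/mol for the difluoromethyl member and 1.4 kcal/mol for the 3-methoxyphenyl member: a difference of 3.8 kcal/mol, and the 3-methoxyphenyl member lies lower.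

The difluoromethyl member has a reaction energy of -9.3 kcal/mol at B3LYP-D3(BJ)/def2-TZVP, the 3-methoxyphenyl member one of -12.3 kcal/mol; the difference comes to 3.0 kcal/mol, and the lower value belongs to the 3-methoxyphenyl member.

The difference, the 3-methoxyphenyl member's reaction energy less the difluoromethyl member's, is what a formal exchange would cost or give: the 3-methoxyphenyl member's reaction forwards together with the difluoromethyl member's backwards.

Between B3LYP-D3(BJ)/def2-SVP and B3LYP-D3(BJ)/def2-TZVP the shifts in reaction energy are -14.5 kcal/mol for the difluoromethyl member, -13.7 kcal/mol for the 3-methoxyphenyl member; the difference was -3.8 kcal/mol and becomes -3.0 kcal/mol: a change of 0.8 kcal/mol.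

For this class the count runs over 97 pairs, which draw on 65 reactions: one reaction energy shifts by 14.0 kcal/mol and a pair's difference by 0.4 kcal/mol (median sizes); in eight pairs out of ten the difference changes by 0.8 kcal/mol at most; for the 62 pairs that can be ranked at B3LYP-D3(BJ)/def2-SVP, the ranking at B3LYP-D3(BJ)/def2-TZVP is the same in 54, reversed in none and too close to call in 8; that count includes this pair.

If the pair is a new one of this class, the difference at B3LYP-D3(BJ)/def2-TZVP can be put equal to the one at B3LYP-D3(BJ)/def2-SVP, a rule that is off by 0.8 kcal/mol or less eight times out of ten; the ranking is kept in 54 of 62 ranked pairs; for a single reaction energy the median shift is 14.0 kcal/mol, two times the difference's 0.4 kcal/mol or more; what is measured is the change of level, not the error of either level.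

In this pair the difference changes by 0.8 kcal/mol, within the rule's 0.8 kcal/mol; and the 3-methoxyphenyl member keeps the lower reaction energy from B3LYP-D3(BJ)/def2-SVP to B3LYP-D3(BJ)/def2-TZVP.

How often such an estimate holds was counted on some computed cases of the class; for further cases it may hold less often.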